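We begin at the reactant end of the path, where every bond stands as drawn on the left of the board. Here is the whole step, with the reacting atoms labelled: `COC(=O)[CH:2]=[N+:5]=[N-:9].COC(=O)CC[C:1]#[CH:8]>>COC(=O)CC[C:1]1=[CH:8][C@H:2](C(=O)OC)[N:5]=[N:9]1`.

The step drawn here, read from left to right, is a 1,3-dipolar cycloaddition of a diazo compound to an alkyne.

Let us take the left side atom by atom. In the diazo compound, C2 carries one hydrogen and an ester group, and a double bond joins it to N5, the central nitrogen with the formal positive charge. N5 is joined by a second double bond to N9, the terminal nitrogen with the formal negative charge. In the alkyne, C8 is the terminal carbon and keeps its hydrogen, while C1 is the inner carbon and bears two methylene groups that lead to another ester group.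

Now the right side. Two bonds form, C2-C8 and N9-C1, and a ring of five atoms closes: C1, C8, C2, N5 and N9. C2-N5 drops to a single bond. C8-C1, a triple bond on the left, is drawn as a double bond in the ring. C2 keeps its hydrogen and its ester group, and N5 and N9 stand side by side in the ring.

We need two conventions on the board. For the energies, the level is B3LYP-D3(BJ)/def2-SVP in the gas phase, the energies are given in electronic energy and a barrier is counted from the complex of the two partners, unless something else is named. Bond orders are Wiberg bond orders in the IAO basis.

We look at two pairs of atoms, C2 with C8 and N9 with C1. 4% of the way along the stretch of the path in which the bonds change, the electronic energy at B3LYP-D3(BJ)/def2-SVP in the gas phase lies 14.2 kcal/mol above the complex of the two partners; C2-C8 measures 2.53 Å (bond order 0.07), N9-C1 measures 2.55 Å (0.06).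

Where does the transition state lie? The transition state comes at 32% of the stretch of the path in which the bonds change.

And how high does it stand? The calculation gives a barrier that comes to 22.7 kcal/mol in electronic energy above the complex of the two partners at B3LYP-D3(BJ)/def2-SVP in the gas phase. Beside it we write a barrier that comes to 24.8 kcal/mol in electronic energy above the complex of the two partners at ωB97M-V/def2-TZVP//B3LYP-D3(BJ)/def2-SVP in the gas phase.

How far have the two forming bonds come at that saddle point? At the transition state the two forming bonds stand, on average, at 29% of their change in bond order; under 40% counts as early and over 60% as late, so it is early; the per cent of the stretch measures something else, the place on the way. Along the path the bonds change in one stage.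

Then we walk on along the path. We read C2-C8 and N9-C1 once more. 97% of the way along the stretch of the path in which the bonds change, the electronic energy at B3LYP-D3(BJ)/def2-SVP in the gas phase lies 30.5 kcal/mol below the complex of the two partners; C2-C8 measures 1.54 Å (bond order 0.98), N9-C1 measures 1.57 Å (0.97). From the point at 97% of that stretch the energy has 7.2 kcal/mol yet to fall to the minimum at the product end of the path. For the step as a whole we write a reaction energy of -37.7 kcal/mol in electronic energy between the minima at the two ends of the path at B3LYP-D3(BJ)/def2-SVP in the gas phase.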